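Let us read the board before we touch any energy. We have two five-membered rings, `CC[C:4]1=[CH:9][CH2:7][C:5](=[O:6])[C@@H:2]1C` for the ethyl member and `CCC(=O)[C:4]1=[CH:9][CH2:7][C:5](=[O:6])[C@@H:2]1C` for the propanoyl member. In each, C5 is the ring carbonyl carbon, C2 beside it carries a methyl group, C7 is a methylene, and C4 carries the group we vary and holds the ring double bond to C9. Both members lose carbon monoxide: C7-C5 breaks and C2-C5 breaks. The remaining four carbons become a diene, `[CH2:7]=[CH:9]/[C:4](=[CH:2]/C)CC` on the ethyl side and `[CH2:7]=[CH:9]/[C:4](=[CH:2]/C)C(=O)CC` on the propanoyl side. C4-C2 rises to a double bond, C7-C9 rises to a double bond, C5-O6 rises to a triple bond, and C9-C4 drops to a single bond. The one change sits on C4, an ethyl group in one member and a propanoyl group in the other. C4 keeps its three neighbours throughout, and it stands next to C2, which loses its bond to C5.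

The forecaster reasoned that the acyl carbonyl would extend the conjugated array at the transition state and that an ethyl group could offer only weak help. It expected the acyl group to pull electron density from C4 and to weaken C2-C5 in the reactant. It thought the propanoyl reactant would already enjoy conjugation with the ring double bond and that this would temper the advantage. The forecaster expected the propanoyl member to have the lower barrier and put a figure on the gap.

Energies are given in electronic energy at ωB97M-V/def2-TZVP//B3LYP-D3(BJ)/def2-SVP in the gas phase, unless something else is named, and a barrier is counted from the reactant at its lowest located minimum. The blind forecast that the propanoyl member would have the lower barrier holds: the barrier in electronic energy above the reactant at its lowest located minimum at ωB97M-V/def2-TZVP//B3LYP-D3(BJ)/def2-SVP in the gas phase for the ethyl member, 56.2 kcal/mol, is higher than that for the propanoyl member, 55.1 kcal/mol. On the size of the gap, the blind forecast of 1.5 kcal/mol for the gap by which the propanoyl member would lie below the other, both barriers taken in electronic energy above the reactant at its lowest located minimum at ωB97M-V/def2-TZVP//B3LYP-D3(BJ)/def2-SVP in the gas phase, came out 0.4 kcal/mol too large, which counts as a hit. Going from the ethyl group to the propanoyl group on C4, the barrier in electronic energy above the reactant at its lowest located minimum at ωB97M-V/def2-TZVP//B3LYP-D3(BJ)/def2-SVP in the gas phase of the propanoyl member lies 1.1 kcal/mol below that of the ethyl member.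

Now we look at each transition state, one bond at a time. The bond orders are of Wiberg's kind, in the IAO basis and the charges are IAO charges, at B3LYP-D3(BJ)/def2-SVP. C2 stands beside C4, and C2-C5 is the bond we ask about at the outset. The two members are about the same in the share of its change in bond order that C2-C5 has made and the charge on C7, all at the transition state. Our attention then turns to the other bond to C5, where the share of its change in bond order that C7-C5 has made at the transition state of the propanoyl member, 65%, is larger than that at the transition state of the ethyl member, 58%. Within the ethyl member, at the transition state of the ethyl member, C7-C5 and C2-C5 are about equally far along. As for where the saddle point sits on the path, the transition state is central in both members. At the far end of the step, with carbon monoxide gone and the diene separate, the reaction energy in electronic energy between the separate, relaxed molecules of the two sides at ωB97M-V/def2-TZVP//B3LYP-D3(BJ)/def2-SVP in the gas phase for the propanoyl member, 28.9 kcal/mol, is higher than that for the ethyl member, 25.8 kcal/mol.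

Back at the saddle point, we look at the carbon that is leaving, and the calculation has C5 with a charge of 0.20 e at the transition state of the ethyl member, beside C5 with a charge of 0.22 e at the transition state of the propanoyl member. Next we read the neighbour of the varied carbon: the charge on C2 at the transition state of the ethyl member, -0.11 e, is more negative than that at the transition state of the propanoyl member, -0.06 e. Does the charge on C2 at the transition state go along with the barrier in this pair?

In this pair the lower barrier in electronic energy above the reactant at its lowest located minimum at ωB97M-V/def2-TZVP//B3LYP-D3(BJ)/def2-SVP in the gas phase goes with the less negative charge on C2 at the transition state.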